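Student: Looking at `O=CC[C@:1]1([Cl:4])[N:3]=[N:5]1>>O=CC[C:1][Cl:4].[N:3]#[N:5]`, what has to happen for the nitrogen to leave?

Tutor: How far have the two ring bonds on C1 stretched by the time the system stands at the top of its climb? Let us work toward that from the drawing. The reactant `O=CC[C:1]1([Cl:4])[N:3]=[N:5]1` holds a three-membered ring of one carbon and two nitrogens, and the two nitrogens are joined by a double bond. The ring carbon, C1, also carries a chlorine, Cl4, and a chain of one methylene group ending in an aldehyde group. On the right stand `O=CC[C:1][Cl:4]`, where C1 has just two neighbours left, and `[N:3]#[N:5]`, where N3 and N5 are triply bonded. Two bonds break, C1-N3 and C1-N5, and none forms. Both the chlorine and the chain stay on C1.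

As drawn, from left to right, this step is a loss of dinitrogen from a diazirine to a carbene.

Now the open questions. Does the path stop at an intermediate with one ring bond still standing? The drawing offers the same connection on both sides of the ring, but do the two bonds look alike at the top? The path has a single stage. The optimised reactant has a C1-N3 distance of 1.45 Å at the reactant end of the path and a C1-N5 distance of 1.45 Å. The transition state has C1-N3 at 2.07 Å and C1-N5 at 1.75 Å at the transition state.

Length is one measure, and bond order is another. Bond orders are Wiberg bond orders in the IAO basis and charges are IAO charges, at B3LYP-D3(BJ)/def2-SVP. On this measure, the bond order of C1-N3 at the transition state, 0.50, is smaller than that of C1-N5, 0.65. C1-N3 stands at 49% of its change in bond order at the transition state, and C1-N5 stands at 33% of its change in bond order. Where does that place the structure between the two ends? The transition state is central.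

What about the atoms that stay bonded? The nitrogen pair shows an N3-N5 bond order of 2.39 at the transition state, and the carbon keeps a C1-Cl4 bond order of 1.14. How does the charge on the ring carbon compare between the two points? The calculation sets a charge of 0.15 e on C1 at the reactant end of the path beside a charge of -0.05 e on C1 at the transition state.

That leaves the energy: how high is the climb, and where does it end? Energies are given in electronic energy at ωB97M-V/def2-TZVP//B3LYP-D3(BJ)/def2-SVP in the gas phase, unless something else is named, and a barrier is counted from the reactant at its lowest located minimum. Reaching the transition state takes a 34.0 kcal/mol barrier in electronic energy above the reactant at its lowest located minimum at ωB97M-V/def2-TZVP//B3LYP-D3(BJ)/def2-SVP in the gas phase. Does a polar continuum change that figure? Going from the gas phase to the SMD (solvation model based on density) continuum model of acetonitrile at B3LYP-D3(BJ)/def2-SVP, in electronic energy, raises the barrier, counted from the reactant at its lowest located minimum, by 1.2 kcal/mol. The step ends with a reaction energy of 8.9 kcal/mol in electronic energy between the separate, relaxed molecules of the two sides at ωB97M-V/def2-TZVP//B3LYP-D3(BJ)/def2-SVP in the gas phase.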